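Read from the left, `CC(C)/[CH:1]=[S+:7]/[O-:6].CCCC[C:3]#[CH:9]>>CCCC[C:3]1=[CH:9][O:6][S:7][C@H:1]1C(C)C` places an isopropyl group and one hydrogen on C1 of the sulfine and a straight butyl chain on C3 of the alkyne, whose other alkyne carbon, C9, carries one hydrogen. As drawn, from left to right, this step is a 1,3-dipolar cycloaddition of a sulfine (a thiocarbonyl oxide) to an alkyne. The sulfine `CC(C)/[CH:1]=[S+:7]/[O-:6]` has a chain of three reacting atoms, C1, S7 and O6. C1 is double-bonded to S7, which carries a formal positive charge, and O6 is singly bonded to S7 and carries a formal negative charge. The drawing also fixes the configuration at the C1-S7 double bond. The alkyne `[CH:9]#[C:3]CCCC` is neutral, and its triple bond joins C3 to C9, the end of the carbon chain. The two ends of the sulfine chain, C1 and O6, are the atoms that bond to the alkyne. C1-C3 forms, joining the carbon with the isopropyl group to the carbon with the butyl chain. O6-C9 forms, joining the oxygen to the carbon with the hydrogen. C1-S7 drops to a single bond, and S7-O6 is drawn as a single bond on both sides of the arrow. The product `CCCC[C:3]1=[CH:9][O:6][S:7][C@H:1]1C(C)C` has a new ring of five atoms, closed by these two new bonds, with a double bond between C3 and C9. In this ring, S7 and O6 carry no formal charge, and C1 is a stereocentre of drawn configuration, bearing its hydrogen, its isopropyl group, S7 and C3. B3LYP-D3(BJ)/def2-SVP, gas phase, for energies, geometries and harmonic frequencies alike; in this class two molecules meet at the saddle point, and both barriers count from the separated molecules. Zero-point energy is what a molecule's vibrations keep at absolute zero; a barrier takes in its change from starting point to saddle point. The barrier goes from 12.7 kcal/mol in electronic energy to 13.8 kcal/mol with zero-point energy: by +1.1 kcal/mol. Over 615 counted reactions of the class: a median of +1.0 kcal/mol, +0.7 kcal/mol to +1.3 kcal/mol for four in five. A margin of 0.3 kcal/mol around the electronic barrier plus 1.0 kcal/mol took in at least four in five of these reactions: keep it for a further reaction. For this reaction the sum is 13.7 kcal/mol, the computed barrier 13.8 kcal/mol: a gap of 0.1 kcal/mol, inside the margin. The def2-SVP basis is too small for the bonds of oxidised sulfur. This step's electronic barrier is better taken from ωB97M-V/def2-TZVP, which on the same geometries gives 23.5 kcal/mol.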